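In `O1[C@H]([C@@H]([C@@H](O)[C@H](O)[C@H]1CO)O)Oc1[c:8]c(c(cc1Cl)C(CC(c1cnccc1)=O)=O)OC[CH:5]=[CH2:3]>>[C@H]1(O)[C@H](O)[C@H]([C@H](Oc2[c:8]3[CH2:3][CH:5]COc3c(C(=O)CC(=O)c3cnccc3)cc2Cl)O[C@@H]1CO)O`, C8 is the radical centre on the benzene ring, and it bears no hydrogen. One ring neighbour of C8 carries the oxygen of the allyl ether, and the other carries the oxygen that links the sugar. The chlorine and the diketone chain stand on the two ring carbons beyond those neighbours.

The allyl group hangs from the ether oxygen through a methylene. Its inner carbon, C5, is joined by a double bond to C3, the terminal methylene.

Which bonds change? C3-C8 forms, nothing drawn breaks, and C3-C5 drops to a single bond. In the product the radical centre is C5. The drawing shows a closure of a six-membered ring by an aryl radical onto an allyl group.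

How near are C3 and C8 at the saddle point, and how far has the double bond between C3 and C5 stretched there? The calculation puts C3-C5 at 1.32 Å at the path's reactant end. Against that stands C3-C8 at 2.34 Å at the saddle point, with a C3-C5 length of 1.34 Å in the transition structure. For comparison, the calculation shows a C3-C8 separation of 1.51 Å at the path's end and C3-C5 at 1.48 Å at the path's end.

How high is the climb, and where does the step finish? For the energies, numbers mean gas-phase electronic energy, counted from the starting minimum. Geometries and energies stem from OrbMol v2, which is a neural network potential. This step carries a barrier of 5.0 kcal/mol. It comes with a -42.4 kcal/mol reaction energy from start to end of the path. The path began from one initial conformer. The potential imitates ωB97M-V in def2-TZVPD.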